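Here is the step as drawn; read it with me: `CC(C)[C@@H]1[C@@H](C)[C@@H:9]2[CH:7]=[N:1][C@H:4]1[N:5]=[N:2]2>>CC(C)[C@@H]1[C@@H](C)[CH:9]=[CH:7][N:1]=[CH:4]1.[N:2]#[N:5]`. Which groups sit next to the reacting atoms? An isopropyl group stands on the ring carbon bonded to C4, a methyl group stands on the ring carbon bonded to C9, and C4 and C9 each carry one hydrogen. As drawn, from left to right, this step is a retro-Diels-Alder loss of dinitrogen from the bridged adduct of an azine and an alkene or allene.

What do you have on the left? One molecule, `CC(C)[C@H]1[C@H:4]2[N:1]=[CH:7][C@H:9]([N:2]=[N:5]2)[C@@H]1C`, a bicycle with C4 and C9 as its bridgeheads. Three bridges of two atoms each join them: N5 and N2 with a double bond between them, N1 and C7 with another, and the two carbons that carry the alkyl groups. What do you have on the right? Two molecules. One is `CC(C)[C@H]1[CH:4]=[N:1][CH:7]=[CH:9][C@@H]1C`, a six-membered ring with one nitrogen and two double bonds. The other is dinitrogen, `[N:2]#[N:5]`. Which bonds are gone? C9-N2 breaks, and N5-C4 breaks. Which bonds are new? No pair of atoms is newly bonded, and the remaining changes are changes of bond order. C9-C7 rises to a double bond, C4-N1 rises to a double bond, and N1-C7 drops to a single bond. N2-N5, drawn double on the left, is the triple bond of dinitrogen on the right.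

Everything here is at B3LYP-D3(BJ)/def2-SVP in the gas phase, the geometries and harmonic frequencies too; in this class one molecule becomes two; both reaction energies are differences between the separate, relaxed molecules of the two sides, product side less reactant side; free energies are for ideal gases at 298.15 K, each species at 1 atm. The correction of this step is -15.4 kcal/mol: its reaction energy is -28.9 kcal/mol in electronic energy and -44.3 kcal/mol in free energy. -12.9 kcal/mol is the entropy term by itself: splitting one molecule into two trades vibration for translation and rotation; beside the entropy term stands -2.5 kcal/mol of zero-point energy and thermal enthalpy. For the 8,144 computed steps of whatever class in which one molecule becomes two, the largest with 24 non-hydrogen atoms, around a median of -15.1 kcal/mol, four in five of the corrections lie from -17.1 kcal/mol to -13.3 kcal/mol; a step of an unknown class can go by this: take 15.1 kcal/mol off its electronic reaction energy, give or take 2.0 kcal/mol. That margin comes from the steps counted, most of which lose a small molecule, and does not hold for every class: many steps that split a molecule take off about 18 kcal/mol. Narrowed to this class (538 counted steps) the median correction is -15.3 kcal/mol and four in five fall between -15.8 kcal/mol and -14.9 kcal/mol; this step's own correction lies inside that range. The reaction energy in free energy of a further step of this class is estimated by its electronic reaction energy less 15.3 kcal/mol, the margin being 0.5 kcal/mol (how far that range reaches from its median); the margins told here describe the correction's spread, not the reaction energy's accuracy. For this step the count of molecules alone leads to -44.0 kcal/mol, the calculation to -44.3 kcal/mol: a gap of 0.3 kcal/mol, inside the count's margin of 2.0 kcal/mol. By the class's median, -28.9 kcal/mol less 15.3 kcal/mol, the estimate for this step is -44.2 kcal/mol: a gap of 0.1 kcal/mol to the computed -44.3 kcal/mol, inside the class's margin of 0.5 kcal/mol; on this step the class's rule is the closer of the two.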